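`c1ccc([C:1]2=[C:4](C3CC3)[C:3](=[O:5])[C:7](=[O:6])[O:9]2)cc1>>[O+:6]#[C-:7].c1ccc([C:1](=[O:9])[C:4](C2CC2)=[C:3]=[O:5])cc1`

`c1ccc([C:1]2=[C:4](C3CCC3)[C:3](=[O:5])[C:7](=[O:6])[O:9]2)cc1>>[O+:6]#[C-:7].c1ccc([C:1](=[O:9])[C:4](C2CCC2)=[C:3]=[O:5])cc1`

The two reactions drawn here belong to one class: read from left to right, each is a loss of carbon monoxide from a furan-2,3-dione to an alpha-oxoketene.

Same in the cyclopropyl member and the cyclobutyl member: the reactant's core, a ring of five atoms as drawn. Going round it, O9 is bonded to C1, C1 is double-bonded to C4, C4 is bonded to C3, C3 to C7, and C7 back to O9. So the ring is a cyclic ester with a ketone right beside its carbonyl: O6 is the carbonyl oxygen on C7, and O5 is the ketone oxygen on C3. C1 carries a phenyl group in both.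

Two bonds break, O9-C7 and C7-C3, and none forms. C7 and O6 end up as carbon monoxide, with C7-O6 rising from a double to a triple bond, and the ring is open. In the remaining fragment, O9-C1 rises to a double bond, C4-C1 drops to a single bond and C3-C4 rises to a double bond. That fragment is the alpha-oxoketene: C1 is a ketone carbon bearing the phenyl group, and C3, still carrying O5, is the ketene carbon.

The one thing changed is the group on C4: a cyclopropyl group in the cyclopropyl member, a cyclobutyl group in the cyclobutyl member. C4 is at neither end of a breaking bond. It is bonded directly to C3, so the group sits next to an atom that loses a bond.

The two barriers have one kind of zero: the reactant at its lowest located minimum; a gap is called only where it is larger than 1.0 kcal/mol; the barriers are told in electronic energy, all of them at B3LYP-D3(BJ)/def2-SVP; the energies in both media rest on the geometries optimised in the gas phase. In the gas phase the calculation gives 35.3 kcal/mol for the cyclopropyl member and 34.2 kcal/mol for the cyclobutyl member: the two lie 1.1 kcal/mol apart, and the cyclobutyl member has the lower barrier. In a conductor-like polarizable continuum model of acetonitrile, the cyclopropyl member has a barrier of 38.1 kcal/mol and the cyclobutyl member one of 37.1 kcal/mol: the two lie 1.0 kcal/mol apart, too close to call. Going from the gas phase to the conductor-like model of acetonitrile, the barrier of the cyclopropyl member moves by +2.8 kcal/mol, that of the cyclobutyl member by +2.9 kcal/mol; the gap between the two, counted as the cyclobutyl member's barrier less the cyclopropyl member's, changes from -1.1 kcal/mol to -1.0 kcal/mol, by 0.1 kcal/mol. Among 345 counted pairs that 238 reactions of the class form, the sizes of the moves have these medians: 3.0 kcal/mol for a barrier, 0.4 kcal/mol for a gap; for eight of ten gaps the move is 0.9 kcal/mol or less; the order that is called in the gas phase, in 196 pairs, stands in the conductor-like model of acetonitrile in 183, is turned round in none and is too close to call in 13; this pair is among those counted. With a further pair of the class in view, the gap in the conductor-like model of acetonitrile is estimated as the gap in the gas phase, plus or minus 0.9 kcal/mol in eight cases of ten; the barriers themselves move at least twice as far: 3.0 kcal/mol in the median against 0.4 kcal/mol; these numbers leave aside how near the continuum model comes to the truth. The gap of this pair moves by 0.1 kcal/mol, which lies within the 0.9 kcal/mol of eight in ten; the cyclobutyl member has the lower barrier in the gas phase; in the conductor-like model of acetonitrile the two are too close to call.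

How often such an estimate holds was counted on some computed cases of the class; for further cases it may hold less often.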